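Methanol meets an allylic gem-diol, and the two swap partners as drawn: `C[OH:9].C=[CH:7][CH:6](O)O>>O[CH2:6]O.C=[CH:7][O:9]C`. How high is the barrier of this step, and which of the two new bonds, C7-O9 or C6-H9, is further along at the transition state? What follows is electronic energy at ωB97M-V/def2-TZVP on geometries from B3LYP-D3(BJ)/def2-SVP in the gas phase wherever nothing else is named, with each barrier counted from the separated molecules.

Start with the drawing. Partner A is `C[OH:9]`, which bears H9 and O9, and partner B is `C=[CH:7][CH:6](O)O`, which bears C6 and C7. C6 carries two hydroxyl groups and is joined to the vinyl carbon C7. On the product side C6 holds the former H9, while C7 holds the methoxy oxygen O9. So C6-H9 forms, C7-O9 forms, O9-H9 breaks and C6-C7 breaks, all in the same step. The four reacting atoms close a ring of four atoms at the transition state.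

What would one make of this from the structures alone? The forecaster reasoned that a four-membered ring gives poor orbital overlap for a hydrogen moving to carbon. It reasoned that the carbon-carbon single bond is not polarised toward either end, so that it would offer no easy point of attack. The forecaster thought that the two hydroxyl groups and the vinyl group would help somewhat. The barrier was therefore expected to lie beyond what heating could supply. The forecaster pictured the breaking carbon-carbon bond as stretched but not yet cut, and it expected the forming carbon-oxygen bond to be somewhat shorter than that.

Now the climb itself, for which the calculation gives a 98.4 kcal/mol barrier in electronic energy above the separated molecules at ωB97M-V/def2-TZVP//B3LYP-D3(BJ)/def2-SVP in the gas phase. The blind forecast of 62.0 kcal/mol for the barrier in electronic energy above the separated molecules at ωB97M-V/def2-TZVP//B3LYP-D3(BJ)/def2-SVP in the gas phase came out 36.4 kcal/mol too low.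

The geometry of the saddle point comes next, and the optimised structure has 1.67 Å for C6-H9 and 1.53 Å for C7-O9 and 1.08 Å for O9-H9 and 2.15 Å for C6-C7 at the transition state. On the new bond to oxygen, the forecast of 1.95 Å for C7-O9 came out 0.42 Å too long. The forecast of 2.05 Å for C6-C7 came out 0.10 Å too short, which counts as a hit.

The remaining question is how far each new bond has come. The charges are IAO charges and the bond orders are of Wiberg's kind, in the IAO basis, at B3LYP-D3(BJ)/def2-SVP. Between the two, the bond order of C6-H9 at the transition state, 0.19, is smaller than that of C7-O9, 0.74. Counted as progress, C7-O9 stands at 69% of its change in bond order at the transition state, whereas C6-H9 stands at 20% of its change in bond order.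

The answer: a barrier of 98.4 kcal/mol in electronic energy above the separated molecules at ωB97M-V/def2-TZVP//B3LYP-D3(BJ)/def2-SVP in the gas phase; C7-O9 further along than C6-H9 at the transition state.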